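The bonds to be made and broken stand in the labels of `C[OH:5].[H]/N=[C:9](/C)[C:1](=C)N=C>>C=N[CH:1]=C.[H]/N=[C:9](/C)[O:5]C`. The class of this step gathers steps that start from two molecules, drawn from a public data set and recomputed alike, in each of which, as here, a carbon-hydrogen bond forms, a carbon-oxygen bond forms, a carbon-carbon bond breaks and a hydrogen-oxygen bond breaks. In the steps of one class the same bonds change and the same ones share an atom; the members have at most 10 non-hydrogen atoms.

C1-H5 forms and C9-O5 forms, while O5-H5 breaks and C9-C1 breaks. One partner is methanol, `C[OH:5]`: O5 is its oxygen, and O5 carries H5 and a methyl group. The other partner, `[H]/N=[C:9](/C)[C:1](=C)N=C`, is an open chain, and neither partner carries a formal charge as drawn. In that chain C9 bears no hydrogen. It has a double bond to a nitrogen that carries a hydrogen, a single bond to a methyl group, and the single bond to C1. C1 bears no hydrogen either. It has a double bond to a methylene end and a single bond to a second nitrogen, and that nitrogen has a double bond to another methylene end. The bond C9-C1 is a single bond between two carbons that each carry a double bond. At the saddle point C1, H5, O5 and C9 form a ring of four atoms. Two molecules come out. In `C=N[CH:1]=C` the new bond gives C1 a hydrogen in place of C9. In `[H]/N=[C:9](/C)[O:5]C`, methyl acetimidate, the new bond gives C9 a methoxy group in place of C1.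

Barriers from the separated molecules, in electronic energy, in the gas phase, on geometries optimised at B3LYP-D3(BJ)/def2-SVP. +0.2 kcal/mol: by so much this step's barrier moves from M06-2X/def2-TZVP, 76.3 kcal/mol, to ωB97M-V/def2-TZVP, 76.5 kcal/mol. The 69 steps of its class computed alike show -0.3 kcal/mol in the median for that change, eight of ten between -1.3 kcal/mol and +0.2 kcal/mol: this step lies at the upper edge of that span. In the median the class hardly moves, by -0.3 kcal/mol: what matters is the allowance; for a next step of this class computed alike, add the class's median to its barrier at M06-2X/def2-TZVP and allow 1.0 kcal/mol either way for the barrier at ωB97M-V/def2-TZVP: it held in eight of ten or more of these steps. Taken as it is, this step's barrier at M06-2X/def2-TZVP misses the one at ωB97M-V/def2-TZVP by 0.2 kcal/mol; the class's median added gives a sum of 76.0 kcal/mol, 0.5 kcal/mol away: within the allowance; for this one step adding the median widens the miss. This step is one of the 69 steps counted.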